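How does this ring lose its two hydrogens, and how high is the climb?

Begin with the reacting atoms in `COc1ccccc1[C:3]1=[C:9](C)[CH2:7]C[CH2:8]1>>COc1ccccc1[C:3]1=[CH:8]C[CH:7]=[C:9]1C.[H][H]`. C3 carries the methoxyphenyl group and C9 carries a methyl group, and the ring double bond joins these two carbons. C8 stands next to C3 and bears H8. C7 stands next to C9 and bears H7. An unlabelled methylene group closes the ring between C8 and C7. So H7 and H8 belong to the two carbons on either side of the double bond.

As drawn, from left to right, this step is a loss of dihydrogen from a five-membered ring (a 1,4-elimination across the ring). H7-C7 and C8-H8 break, and H7-H8 forms. C3-C8 and C7-C9 rise to double bonds, while C9-C3 drops to a single bond.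

What would one expect from these structures alone? The forecaster reasoned that the step would trade two strong carbon-hydrogen bonds for one hydrogen-hydrogen bond and one weaker pi bond. The step should therefore be strongly uphill. From that trade the forecaster inferred a figure for the barrier before any calculation. The forecaster argued that so uphill a step should have a late transition state, with the hydrogen-hydrogen bond already formed to a good degree and both carbon-hydrogen bonds long. The forecaster reasoned that unsaturation at C8 would gain conjugation with the aryl ring sooner, so C8-H8 should change before H7-C7. The path should run in a single stage through one transition state, with no intermediate on the way.

Now follow the atoms along the path. The setting, unless another is named: electronic energy, B3LYP-D3(BJ)/def2-SVP, the gas phase, with a barrier measured from the minimum at the reactant end of the path. Bond orders are Wiberg bond orders in the IAO basis. Keep your eye on H7 and H8 and on the carbons that hold them: 8% of the way along the stretch of the path in which the bonds change, the electronic energy at B3LYP-D3(BJ)/def2-SVP in the gas phase lies 32.4 kcal/mol above the minimum at the reactant end of the path; H7-H8 measures 1.50 Å (bond order 0.06), H7-C7 measures 1.25 Å (0.83), C8-H8 measures 1.22 Å (0.85).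

Where does the transition state lie? 42% of the stretch of the path in which the bonds change lies before the transition state.

How high does it stand? The calculation gives a barrier of 65.5 kcal/mol above the minimum at the reactant end of the path, in electronic energy at ωB97M-V/def2-TZVP//B3LYP-D3(BJ)/def2-SVP in the gas phase. The path itself has a barrier of 61.4 kcal/mol above the minimum at the reactant end of the path, in electronic energy at B3LYP-D3(BJ)/def2-SVP in the gas phase. The blind forecast of 62.0 kcal/mol for the barrier in electronic energy above the minimum at the reactant end of the path at B3LYP-D3(BJ)/def2-SVP in the gas phase lies 0.6 kcal/mol over the calculated value and counts as a hit.

How far have the bonds come at this saddle point? The blind forecast that the transition state would be late does not hold: judged by how far the bond changes have come at the transition state, 55% on average (under 40% early, over 60% late), the transition state is central; the per cent of the stretch says where it lies on the way, which is another measure.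

Do H7-C7 and C8-H8 change one after the other, or side by side? The blind forecast that C8-H8 would change before H7-C7 along the path does not hold: along the path H7-C7 and C8-H8 change together. At the transition state, H7-C7 and C8-H8 are about equally far along.

As for the overall shape of the path, the blind forecast that the path would run in one stage holds: the path runs in one stage.

Then look at H7-H8, H7-C7 and C8-H8 once more: 74% of the way along the stretch of the path in which the bonds change, the electronic energy at B3LYP-D3(BJ)/def2-SVP in the gas phase lies 52.3 kcal/mol above the minimum at the reactant end of the path; H7-H8 measures 0.79 Å (bond order 0.85), H7-C7 measures 1.94 Å (0.10), C8-H8 measures 1.90 Å (0.10).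

At 74% of that stretch the path is not yet at its end: the energy there lies 20.2 kcal/mol above the minimum at the product end of the path. The calculation finds a reaction energy that comes to 32.1 kcal/mol between the minima at the two ends of the path, in electronic energy at B3LYP-D3(BJ)/def2-SVP in the gas phase.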